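`C[N+:6](=[CH2:8])[N-:7]C(=O)C(F)(F)F.N#CC[CH:9]=[CH2:5]>>C[N:6]1[CH2:8][C@@H:9](CC#N)[CH2:5][N:7]1C(=O)C(F)(F)F`

`C[N+:6](=[CH2:8])[N-:7]C(=O)C(F)(F)F.C[CH:9]=[CH2:5]>>C[N:6]1[CH2:8][C@@H:9](C)[CH2:5][N:7]1C(=O)C(F)(F)F`

Read from left to right, both reactions drawn here are of one class: each is a 1,3-dipolar cycloaddition of an azomethine imine to an alkene.

The cyanomethyl member and the methyl member start from the same azomethine imine, `[CH2:8]=[N+:6](C)[N-:7]C(=O)C(F)(F)F`. Its three-atom unit is C8, N6 and N7. C8 is a methylene end, double-bonded to N6. N6 carries a methyl group and the formal positive charge. N7 carries the formal negative charge and a trifluoroacetyl group. Each alkene has the same reacting pair as well: C5 is a terminal methylene, double-bonded to C9, and C9 carries one hydrogen and the group that varies.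

The bond changes are the same in both reactions. Two bonds form, C8-C9 and N7-C5. No bond breaks as drawn: C8-N6 drops to a single bond, and C9-C5 drops to a single bond. N6 and N7 stay joined and lose their formal charges.

The one changed group sits on C9, directly on an atom of the new bond C8-C9. In the cyanomethyl member the alkene is `[CH2:5]=[CH:9]CC#N`, where C9 holds a methylene that carries a cyano group. In the methyl member the alkene is `[CH2:5]=[CH:9]C`, where C9 holds a plain methyl group.

The cyanomethyl member ends in `C[N:6]1[CH2:8][C@@H:9](CC#N)[CH2:5][N:7]1C(=O)C(F)(F)F`, the methyl member in `C[C@@H:9]1[CH2:8][N:6](C)[N:7](C(=O)C(F)(F)F)[CH2:5]1`. Each product is a saturated five-membered ring of three carbons and two neighbouring nitrogens, and C9 is drawn as a stereocentre in both.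

Every barrier below is an electronic energy in the gas phase; gaps of 1.0 kcal/mol or less are left uncalled; the two barriers have the same kind of zero: the separated molecules; both levels use one set of geometries, optimised at B3LYP-D3(BJ)/def2-SVP.

The cyanomethyl member comes to a barrier of 14.1 kcal/mol at B3LYP/def2-SVP, the methyl member to one of 15.1 kcal/mol; with 1.0 kcal/mol between the two, the barriers are too close to call.

At B3LYP-D3(BJ)/def2-SVP the calculation gives 4.3 kcal/mol for the cyanomethyl member and 6.6 kcal/mol for the methyl member; the cyanomethyl member's is the lower by 2.3 kcal/mol.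

The change from B3LYP/def2-SVP to B3LYP-D3(BJ)/def2-SVP moves the cyanomethyl member's barrier by -9.8 kcal/mol and the methyl member's by -8.5 kcal/mol: the gap (the methyl member's barrier less the cyanomethyl member's) goes from +1.0 kcal/mol to +2.3 kcal/mol and so moves by 1.3 kcal/mol.

For the 105 pairs counted in this class, which 134 reactions make up, 9.3 kcal/mol is the median size of a barrier's move and 0.8 kcal/mol that of a gap's; eight of ten gaps move by 1.3 kcal/mol or less; where the gap is called at B3LYP/def2-SVP, in 74 pairs, the order holds at B3LYP-D3(BJ)/def2-SVP in 65, turns in none and is too close to call in 9; this pair is one of those counted.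

When a further pair of the class is taken up, the gap at B3LYP/def2-SVP stands for the gap at B3LYP-D3(BJ)/def2-SVP, give or take 1.3 kcal/mol in eight cases of ten; the barriers themselves move at least twice as far: 9.3 kcal/mol in the median against 0.8 kcal/mol; these numbers leave aside how near either level comes to the truth.

Here the gap moves by 1.3 kcal/mol, which is within the allowance of 1.3 kcal/mol; too close to call at B3LYP/def2-SVP, the pair's order is called at B3LYP-D3(BJ)/def2-SVP: the cyanomethyl member has the lower barrier.

How often such an estimate holds was counted on some computed cases of the class; for further cases it may hold less often.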